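How do I read this step, and what margin do I keep on its barrier when a further step of the same sort comes along?

Start from the drawing: `C[CH2:6]O.C=[CH:3][NH:1]N>>C=[CH:3][CH:6](C)O.N[NH2:1]`.

A class here gathers steps in which the same bonds change; in this step a carbon-carbon bond forms, a hydrogen-nitrogen bond forms, a carbon-hydrogen bond breaks and a carbon-nitrogen bond breaks; its fellow members are steps that start from two molecules, from a public data set, recomputed here. The class takes in which changing bonds share an atom and leaves out all else in a structure; in size the members go up to 10 non-hydrogen atoms.

Look at what sits on the reacting atoms. The first molecule is ethanol, and its reacting carbon is C6, the methylene carbon. C6 carries a methyl group, a hydroxyl group, the hydrogen H6 and one further hydrogen. The second molecule is vinylhydrazine. Its reacting carbon, C3, is the inner carbon of the vinyl group: it is double-bonded to a terminal methylene carbon, carries one hydrogen and is bonded to N1. N1 carries one hydrogen and an amino group. Neither molecule carries a formal charge, and neither contains a ring.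

Now the bonds. C6-H6 breaks, N1-C3 breaks, C6-C3 forms and H6-N1 forms. Each of the four atoms C6, H6, N1 and C3 takes part in two of these changes, and at the saddle point they form a ring of four atoms. The new bond C6-C3 gives an alcohol in which C6 bears the vinyl group in place of H6. The new bond H6-N1 gives hydrazine, in which N1 bears two hydrogens and the amino group.

In this class two molecules meet at the saddle point; level, geometries and harmonic frequencies: B3LYP-D3(BJ)/def2-SVP; ideal gases, 298.15 K, 1 atm each; barriers count from the separated molecules. To reach a free energy of activation the electronic barrier is corrected for zero-point energy, for thermal enthalpy and, through minus the temperature times its change, for entropy. In free energy the barrier of this step reads 89.6 kcal/mol, in electronic energy 78.1 kcal/mol: they differ by the correction, +11.5 kcal/mol. At the saddle point the two partners travel and tumble as one body; the free motion that is lost shows in the entropy term, +12.5 kcal/mol by itself. Over 130 counted steps of the class: a median correction of +9.7 kcal/mol, +8.3 kcal/mol to +11.2 kcal/mol for four in five; this step's correction lies over that range. A margin of 1.5 kcal/mol around the electronic barrier plus 9.7 kcal/mol took in at least four in five of these steps: keep it for a further step. For this step the sum is 87.8 kcal/mol, the computed barrier 89.6 kcal/mol: a gap of 1.8 kcal/mol, outside the margin.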